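`CC(C)[CH:5](N)[C:6](N)=O.[OH2:1]`

The ring in which the bonds change has four atoms at the saddle point, C5, C6, O1 and H1, in the reaction `CC(C)[CH:5](N)[C:6](N)=O.[OH2:1]>>N[C:6](=O)[OH:1].CC(C)[CH2:5]N`. A class here gathers steps in which the same bonds change; in this step a carbon-hydrogen bond forms, a carbon-oxygen bond forms, a carbon-carbon bond breaks and a hydrogen-oxygen bond breaks; its fellow members are steps that start from two molecules, from a public data set, recomputed here. Of a structure only the changing bonds, and which of them have an atom in common, decide on membership; 10 non-hydrogen atoms is the largest member's size. One reactant, `CC(C)[CH:5](N)[C:6](N)=O`, is the primary amide of valine. Its C5 is a saturated carbon that bears an amino group, an isopropyl group and one hydrogen, and it is bonded to C6. C6 is the carbonyl carbon of the amide, with a double bond to oxygen and an amino group of its own. The other reactant, `[OH2:1]`, is water, in which O1 bears H1 and a second hydrogen. The carbon-carbon bond that breaks is C5-C6, the single bond joining the carbonyl carbon to the amine-bearing carbon. The hydrogen-oxygen bond that breaks is H1-O1, one of the two at O1. The carbon-oxygen bond that forms is C6-O1, which places the water oxygen on the carbonyl carbon. The carbon-hydrogen bond that forms is C5-H1. Carbamic acid, `N[C:6](=O)[OH:1]`, is the product around C6, which now bears a hydroxyl group, O1 with its remaining hydrogen, along with the carbonyl oxygen and the amino group. Isobutylamine, `CC(C)[CH2:5]N`, is the product around C5, now a methylene carbon that bears the former H1 and its earlier hydrogen. Both barriers count from the separated molecules, at B3LYP-D3(BJ)/def2-SVP, with geometries and harmonic frequencies of that level, as ideal gases at 298.15 K and 1 atm each; in this class two molecules meet at the saddle point. To the electronic barrier are added the changes in zero-point energy and thermal enthalpy and the entropy term, which is minus the temperature times the change in entropy. A correction of +7.2 kcal/mol leads from this step's barrier of 70.0 kcal/mol in electronic energy to 77.2 kcal/mol in free energy. By itself the entropy term is +10.4 kcal/mol: two molecules that moved freely are one unit at the saddle point, and that motion is now vibration. 66 of this class's steps give a median correction of +7.8 kcal/mol; their middle four fifths span +6.5 kcal/mol to +9.8 kcal/mol; the step told here lies inside that range. A margin of 2.0 kcal/mol around the electronic barrier plus 7.8 kcal/mol took in at least four in five of these steps: keep it for a further step. 70.0 kcal/mol plus 7.8 kcal/mol makes 77.8 kcal/mol; computed: 77.2 kcal/mol; the gap, 0.6 kcal/mol, lies inside the margin. B3LYP-D3(BJ)/def2-SVP puts this step's electronic barrier too low: on the same geometries ωB97M-V/def2-TZVP gives 80.1 kcal/mol.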